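`C[CH:3]=[N+:1]=[N-:9].COC[C:8](C)=[CH2:2]`

Two bonds have to be made in this case, C3-C2 and N9-C8, and the drawing shows none that has to be broken outright, while C3-N1 drops to a single bond and C2-C8 drops to a single bond: `C[CH:3]=[N+:1]=[N-:9].COC[C:8](C)=[CH2:2]>>COC[C@:8]1(C)[N:9]=[N:1][C@H:3](C)[CH2:2]1`. As drawn, from left to right, this step is a 1,3-dipolar cycloaddition of a diazo compound to an alkene. In the diazo compound, C3 bears a methyl group and one hydrogen, N1 is the central nitrogen with the formal positive charge, and N9 is the terminal nitrogen with the formal negative charge. In the alkene, C2 is the methylene end, and C8 bears a methyl group and a methoxymethyl group. The drawn connections pair C3 with C2 and N9 with C8, so the methylene end joins the diazo carbon and the substituted alkene carbon joins the terminal nitrogen. The ring of the drawn product has five atoms, in the sequence C3, N1, N9, C8, C2, with a double bond joining N1 and N9 and no formal charge left on either nitrogen. C8 now carries four carbon or nitrogen neighbours and C3 keeps its hydrogen; the methyl groups and the methoxymethyl group stay as they are drawn. This discussion concerns one pair of reactants and one path.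

Throughout this discussion, unless something else is named, an energy here is an electronic energy at B3LYP-D3(BJ)/def2-SVP in the gas phase and a barrier is counted from the complex of the two partners. Likewise, by bond order is meant the Wiberg bond order in the IAO basis. The path has a single stage. Where along that path does the transition state lie? The transition state comes at 36% of the stretch of the path in which the bonds change. The pairs to look at there are C3 with C2 and N9 with C8: the point at 36% of the stretch of the path in which the bonds change has an electronic energy at B3LYP-D3(BJ)/def2-SVP in the gas phase of 15.3 kcal/mol above the complex of the two partners, with 2.24 Å for C3-C2 (bond order 0.34), 2.33 Å for N9-C8 (0.25). How high is the barrier that this transition state presents? The climb comes out as a 15.3 kcal/mol barrier above the complex of the two partners, in electronic energy at B3LYP-D3(BJ)/def2-SVP in the gas phase. Beside it stands a 17.7 kcal/mol barrier above the complex of the two partners, in electronic energy at ωB97M-V/def2-TZVP//B3LYP-D3(BJ)/def2-SVP in the gas phase. How far have the two forming bonds come at the transition state? Early or late is judged here by the bond orders: on average the two forming bonds have come 31% of their way at the transition state (early under 40%, late over 60%), which makes it early; the place on the way, in per cent of the stretch, is a second measure.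

The same pairs, C3 with C2 and N9 with C8, are then the ones to look at beyond the barrier: the point at 100% of the stretch of the path in which the bonds change has an electronic energy at B3LYP-D3(BJ)/def2-SVP in the gas phase of 24.1 kcal/mol below the complex of the two partners, with 1.57 Å for C3-C2 (bond order 0.97), 1.66 Å for N9-C8 (0.86). From the point at 100% of that stretch the energy has 6.5 kcal/mol yet to fall to the minimum at the product end of the path. For the whole step, the calculation gives a reaction energy that comes to -30.6 kcal/mol between the minima at the two ends of the path, in electronic energy at B3LYP-D3(BJ)/def2-SVP in the gas phase. With the geometries unchanged, a better level, ωB97M-V/def2-TZVP, gives this step a reaction energy of -37.8 kcal/mol.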